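This discussion stays with a single step and with what its path shows. At the reactant end stand two separate molecules, `CC[C:3]#[N+:4][O-:8]` and `C/[CH:6]=[CH:7]/[N+](=O)[O-]`. In `CC[C:3]#[N+:4][O-:8]`, C3 carries an ethyl group and is triply bonded to N4; N4 bears a positive formal charge and is bonded to O8, which bears a negative one. In `C/[CH:6]=[CH:7]/[N+](=O)[O-]`, a double bond joins C6 and C7; C6 carries a methyl group and C7 the nitro group. The step as drawn runs `CC[C:3]#[N+:4][O-:8].C/[CH:6]=[CH:7]/[N+](=O)[O-]>>CC[C:3]1=[N:4][O:8][C@@H:7]([N+](=O)[O-])[C@@H:6]1C`.

As drawn, from left to right, this step is a 1,3-dipolar cycloaddition of a nitrile oxide to an alkene.

On the right-hand side, C3 keeps its ethyl group and is double-bonded to N4, N4 is bonded to O8, O8 to C7, and C7, with its nitro group, to C6, with its methyl group. These atoms C3, N4, O8, C7 and C6 make up a ring of five atoms in the drawn molecule. Two bonds form, C3-C6 and O8-C7. C6-C7 drops to a single bond, and C3-N4, triple on the left, is drawn double on the right. The drawing names the bonds concerned, and the path has to supply the rest.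

Two conventions apply from here on. The setting, unless another is named: electronic energy, B3LYP-D3(BJ)/def2-SVP, the gas phase, with a barrier measured from the complex of the two partners. By bond order is meant the Wiberg bond order in the IAO basis.

Along the path, the atoms to watch are C3 and C6, and O8 and C7. 25% of the way along the stretch of the path in which the bonds change, the electronic energy at B3LYP-D3(BJ)/def2-SVP in the gas phase lies 17.7 kcal/mol above the complex of the two partners; C3-C6 measures 2.22 Å (bond order 0.23), O8-C7 measures 2.40 Å (0.14).

Where does the transition state lie? The transition state comes at 34% of the stretch of the path in which the bonds change. How far have the two forming bonds come at that point? At the transition state the two forming bonds stand, on average, at 29% of their change in bond order; under 40% counts as early and over 60% as late, so it is early; the per cent of the stretch measures something else, the place on the way. And which of C3-C6 and O8-C7 has come further there? C3-C6 is further along than O8-C7 at the transition state.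

How high is this saddle point? The calculation gives a barrier of 18.7 kcal/mol at B3LYP-D3(BJ)/def2-SVP in the gas phase, in electronic energy, above the complex of the two partners. Beside it stands a barrier of 21.1 kcal/mol at ωB97M-V/def2-TZVP//B3LYP-D3(BJ)/def2-SVP in the gas phase, in electronic energy, above the complex of the two partners.

Do C3-C6 and O8-C7 change in unison or one after the other? Along the path O8-C7 lags behind C3-C6. C3-C6 has made half of its change by 42% of the stretch of the path in which the bonds change, while O8-C7 has made half of its change by 61% of that stretch. Along the path the bonds change in one stage.

The distances to read next are again those of C3-C6 and O8-C7. 96% of the way along the stretch of the path in which the bonds change, the electronic energy at B3LYP-D3(BJ)/def2-SVP in the gas phase lies 21.6 kcal/mol below the complex of the two partners; C3-C6 measures 1.54 Å (bond order 0.95), O8-C7 measures 1.59 Å (0.87). At 96% of that stretch the path is not yet at its end: the energy there lies 8.5 kcal/mol above the minimum at the product end of the path. The whole step carries a reaction energy of -30.1 kcal/mol at B3LYP-D3(BJ)/def2-SVP in the gas phase, in electronic energy, between the minima at the two ends of the path. This step's reaction energy is better taken from ωB97M-V/def2-TZVP, which on the same geometries gives -39.8 kcal/mol.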